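`O[CH:8]=[O:1].O=[C:7]1NC[C:3]1=O`

As drawn, three carbonyl carbons stand among the reacting atoms, with a hydroxyl group on C8 and a ring nitrogen next to C7: `O[CH:8]=[O:1].O=[C:7]1NC[C:3]1=O>>O=[C:7]1NC[C:3](=O)[O:1][CH:8]1O`. In formic acid, `O[CH:8]=[O:1]`, C8 also bears a hydrogen, and O1 is its carbonyl oxygen. The other molecule, `O=[C:7]1NC[C:3]1=O`, is a four-membered ring of C7, a nitrogen bearing a hydrogen, a methylene carbon and C3. Its two carbonyl carbons are joined directly to each other: C7 is an amide carbon and C3, next to the methylene carbon, is a ketone carbon. The steps of one class all share one pattern of changing bonds between the same elements; in this step a carbon-carbon bond forms, a carbon-oxygen bond forms, a carbon-carbon bond breaks and a carbon-oxygen double bond becomes a single bond; the members are steps that start from two molecules, taken from a public data set and computed anew. Of a structure only the changing bonds, and which of them have an atom in common, decide on membership; 10 non-hydrogen atoms is the largest member's size. In this step C8-C7 forms, C3-O1 forms, C3-C7 breaks and C8-O1 drops to a single bond. At the saddle point the reacting atoms C8, O1, C3 and C7 form a ring of four atoms. The product, `O=[C:3]1CN[C:7](=O)[CH:8](O)[O:1]1`, is a six-membered ring that holds a new ring oxygen, O1, between C3 and C8. C3 now bears its carbonyl oxygen, the methylene carbon and O1, as the carbon of an ester group. C7 now bears its carbonyl oxygen, the ring nitrogen and C8, and C8 now bears the hydroxyl group, the hydrogen, O1 and C7. Measured from the separated molecules, the two barriers share one level, B3LYP-D3(BJ)/def2-SVP, which also gave geometries and harmonic frequencies; each gas counts as ideal, 1 atm, 298.15 K; in this class two molecules meet at the saddle point. To reach a free energy of activation the electronic barrier is corrected for zero-point energy, for thermal enthalpy and, through minus the temperature times its change, for entropy. This step's barrier is 43.1 kcal/mol in electronic energy and 56.1 kcal/mol in free energy: a correction of +13.0 kcal/mol. Taken alone the entropy term amounts to +12.9 kcal/mol; joining two freely moving molecules into one unit at the saddle point trades translation and rotation for vibration. +13.2 kcal/mol is the median correction over 72 of the class's steps, and +11.1 kcal/mol to +15.2 kcal/mol holds four in five of them; the step told here lies inside that range. To estimate a further step of this class, add 13.2 kcal/mol to its electronic barrier and expect to be within 2.1 kcal/mol, as for at least four in five counted steps. Tried on this step: 43.1 kcal/mol and 13.2 kcal/mol add up to 56.3 kcal/mol; the calculation gives 56.1 kcal/mol: 0.2 kcal/mol off, inside the margin.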